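Here is the step: `[Pd+:2]<-1([CH2:4][CH2:1]c2cc(Cl)cc(c2-n2c3nc([nH]c(=O)c3c(SC)n2)C(C)C)Cl)<-[P:3](C)(CCC[P:5]1(C)C)C>>[PdH+:2]<-1<-2(<-[CH2:4]=[CH:1]1c1c(-n3c4c(c(n3)SC)c(=O)[nH]c(C(C)C)n4)c(Cl)cc(Cl)c1)<-[P:5](C)(C)CCC[P:3]2(C)C`. Walk in from the isopropyl group on the pyrimidinone ring of the fused heterocycle, past the methylthio group on its pyrazole ring, and through the pyrazole nitrogen into the aryl ring, which also carries chlorines. From that ring, step to C1, which carries H1, then on to C4, and C4 is bonded to Pd2. The step is the loss of a beta hydrogen from a cationic palladium alkyl to the metal. An arrow in the drawing marks a ligand atom that lends electrons to the metal, and arrows from neighbouring carbons stand together for one side-on hold. The energies and structures rest on OrbMol v2, a neural network potential. At the start Pd2 bears bis(dimethylphosphino)propane. Though it is not drawn, at the start H1 and C1 are already held by Pd2, an agostic contact. The whole is a cation with one charge, treated without a counterion. This is one step of the cycle, from a complex taken as formed. By the drawing, Pd2-H1 forms, and C1-H1 breaks; C1 joins Pd2 as part of the bound alkene. On Pd2, C4 lies opposite P3 at the start and the former H1 opposite P5 at the end; rearranged forms were not computed.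

The forecaster saw the drawing, the kind of step and a note on the starting form, and no number. It reasoned that the start was already an agostic cation, with the C1-H1 bond stretched and partly donated into an electron-poor metal, and that little reorganisation remained beyond sliding H1 onto Pd2 while C1 swung in, which pointed to a small barrier rather than that of a true bond-breaking step. The chelating diphosphine, with its strong donors, seemed to enrich the metal and favour the hydride form somewhat, yet it judged a hydride facing a strong phosphorus donor an unhappy arrangement that cost energy in the product and lifted the saddle point a little. The bulky aryl group on C1, with the fused heterocycle beside its point of attachment, had to twist away from the alkene plane, which it took to spoil conjugation with the new double bond and to weaken the hold of Pd2 on a crowded alkene face. Those effects made the step mildly uphill in its view, with the barrier only a little above the energy of the product form. An uphill step suggested a late, product-like saddle point, with the bond from Pd2 to H1 almost finished and the C1-H1 bond well stretched beyond its agostic length.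

Now the calculation. OrbMol v2 was fitted to ωB97M-V/def2-TZVPD, and a small network taught at that level on similar steps corrected its electronic energies. Electronic energies contain no zero-point energy, while a hydrogen moves in this step. Barriers start from the starting minimum, in gas-phase electronic energy. The climb takes a barrier that comes to 9.1 kcal/mol. The barrier is that of a single starting conformer. On the barrier the forecaster gave 6.0 kcal/mol, which is 3.1 kcal/mol too low. Counted from the start, the final form is 7.0 kcal/mol higher. The guess for end minus start, 4.0 kcal/mol, turned out 3.0 kcal/mol too low. In one direction, forward or back, the barrier is near the error of the method.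

On to the geometry, starting with the framework. C4-C1 goes from 1.51 Å in the reactant form to 1.41 Å in the transition structure and to 1.37 Å in the product form. In the reactant form Pd2-C4 is 2.03 Å, at the transition state 2.14 Å, in the product form 2.27 Å. Pd2-C1 is 2.43 Å in the reactant form and 2.27 Å at the saddle. In the reactant form Pd2-P5 is 2.23 Å, at the transition state 2.33 Å, in the product form 2.37 Å. Pd2-P3 goes from 2.37 Å through 2.29 Å at the saddle to 2.25 Å. Last come the moving hydrogen's contacts. C1-H1 is 1.15 Å in the reactant form and 1.71 Å at the saddle. The guess for C1-H1 at the saddle, 1.55 Å, ended up 0.16 Å too short. At the saddle point Pd2-H1 is 1.60 Å, in the product form 1.57 Å. For Pd2-H1 in the transition structure the guess came to 1.62 Å, 0.02 Å too long.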